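Student: When someone quotes "the barrier" of this cycloaddition, which number do they mean?

Tutor: Let us look at the molecules before any number. In `CC(=O)[C:7]#[N+:6][O-:2]` the carbon C7 carries an acetyl group and is joined through N6 to the terminal oxygen O2. In `O=[N+]([O-])/[CH:9]=[CH:5]/C1CC1` the alkene carbon C9 bears the nitro group and C5 bears the cyclopropyl ring. In the product `CC(=O)[C:7]1=[N:6][O:2][C@@H:9]([N+](=O)[O-])[C@@H:5]1C1CC1` the bonds C7-C5 and O2-C9 are new bonds, C7-N6 drops from a triple to a double bond, and C5-C9 drops to a single bond. The reacting atoms form a ring of five atoms at the transition state.

From the structures alone, the forecaster reasoned that both partners are poor in electrons and that such a pair would be imperfectly matched. It reasoned that this mismatch should keep the climb from being very small. The forecaster thought that both partners are nonetheless reactive of their kind, so it expected a barrier of middling height. For the reaction energy, the forecaster argued that trading two pi bonds for two sigma bonds should release a great deal of energy. It expected the lost conjugation with the nitro and acetyl groups to take some of that back, but it was mistaken about the acetyl group, which stays conjugated with the C7-N6 double bond in the product.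

Now a convention is needed: unless something else is named, an energy here is an electronic energy at ωB97M-V/def2-TZVP on geometries from B3LYP-D3(BJ)/def2-SVP in the gas phase, and a barrier is counted from the separated molecules. Under that convention the saddle point stands as an 11.4 kcal/mol barrier in electronic energy above the separated molecules at ωB97M-V/def2-TZVP//B3LYP-D3(BJ)/def2-SVP in the gas phase. As to the height of the climb, the blind forecast of 12.0 kcal/mol for the barrier in electronic energy above the separated molecules at ωB97M-V/def2-TZVP//B3LYP-D3(BJ)/def2-SVP in the gas phase was 0.6 kcal/mol too high, which counts as a hit. The product side comes with a reaction energy of -51.8 kcal/mol in electronic energy between the separate, relaxed molecules of the two sides at ωB97M-V/def2-TZVP//B3LYP-D3(BJ)/def2-SVP in the gas phase. The blind forecast of -41.0 kcal/mol for the reaction energy in electronic energy between the separate, relaxed molecules of the two sides at ωB97M-V/def2-TZVP//B3LYP-D3(BJ)/def2-SVP in the gas phase was 10.8 kcal/mol too high.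

The same saddle point can be quoted in other kinds of energy. With vibrations at their ground level included, the calculation has a 12.1 kcal/mol barrier in electronic energy with zero-point energy above the separated molecules at ωB97M-V/def2-TZVP//B3LYP-D3(BJ)/def2-SVP in the gas phase. Next comes an 11.6 kcal/mol barrier in enthalpy above the separated molecules at ωB97M-V/def2-TZVP//B3LYP-D3(BJ)/def2-SVP in the gas phase. The step after that is the one you will notice, a 25.5 kcal/mol barrier in free energy (harmonic, 1 atm) above the separated molecules at ωB97M-V/def2-TZVP//B3LYP-D3(BJ)/def2-SVP in the gas phase. The treatment of low modes after Grimme lets each vibration's entropy lie between that of a harmonic oscillator and that of a free rotor, closer to the rotor the softer the vibration, while zero-point energy and enthalpy stay harmonic. With it one finds a 26.1 kcal/mol barrier in free energy (low modes after Grimme, 1 atm) above the separated molecules at ωB97M-V/def2-TZVP//B3LYP-D3(BJ)/def2-SVP in the gas phase. Changing the standard state as well leads to a 24.2 kcal/mol barrier in free energy (low modes after Grimme, 1 M) above the separated molecules at ωB97M-V/def2-TZVP//B3LYP-D3(BJ)/def2-SVP in the gas phase.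

Then the method can be varied on fixed geometries: the barrier in electronic energy above the separated molecules in the gas phase, always with the saddle point and the minima on both sides as optimised at B3LYP-D3(BJ)/def2-SVP, comes to 6.1 kcal/mol at B3LYP-D3(BJ)/def2-SVP, 11.9 kcal/mol at M06-2X/6-311+G(d,p), 14.5 kcal/mol at M06-2X/def2-TZVP, 10.1 kcal/mol at ωB97X-D/def2-SVP and 11.4 kcal/mol at ωB97M-V/def2-TZVP. Measured against the geometry's own method, set against B3LYP-D3(BJ)/def2-SVP, M06-2X/def2-TZVP//B3LYP-D3(BJ)/def2-SVP raises the barrier, counted from the separated molecules, by 8.4 kcal/mol, both in electronic energy in the gas phase. Likewise, set against B3LYP-D3(BJ)/def2-SVP, ωB97X-D/def2-SVP//B3LYP-D3(BJ)/def2-SVP raises the barrier, counted from the separated molecules, by 4.0 kcal/mol, both in electronic energy in the gas phase.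

Finally the surroundings. For the polar medium, going from the gas phase to the SMD (solvation model based on density) continuum model of acetonitrile at B3LYP-D3(BJ)/def2-SVP, in electronic energy, raises the barrier, counted from the separated molecules, by 2.7 kcal/mol. For the other one, going from the gas phase to the SMD (solvation model based on density) continuum model of toluene at B3LYP-D3(BJ)/def2-SVP, in electronic energy, raises the barrier, counted from the separated molecules, by 2.6 kcal/mol.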